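`CC(=O)O/[CH:4]=[CH:1]/[C:8](C)=[CH2:5].N#C[C:3]#[CH:9]`

Two new bonds have to be made, C5-C3 and C4-C9. No bond of the drawn structures has to be cut outright. The partners are `CC(=O)O/[CH:4]=[CH:1]/[C:8](C)=[CH2:5]` and `N#C[C:3]#[CH:9]`, and what comes of them is `CC(=O)O[C@H:4]1[CH:1]=[C:8](C)[CH2:5][C:3](C#N)=[CH:9]1`.

What happens to the bonds that lie between the new ones? In the chain C5-C8 drops to a single bond and C1-C4 drops to a single bond, while C8-C1 rises to a double bond. In the alkyne C3-C9 is drawn triple on the left side and double on the right side. The acetoxy group stays on C4, the methyl group on C8 and the cyano group on C3.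

What shape does the saddle point have? The reacting atoms C5, C8, C1, C4, C9 and C3 form a ring of six atoms there. The saddle point and the minima on both sides were optimised at B3LYP-D3(BJ)/def2-SVP in the gas phase, and each of the other levels is a single point on those geometries.

How high is the barrier, and what does a change of level do to the number? One convention comes ahead of any energy: unless something else is named, an energy here is an electronic energy at B3LYP-D3(BJ)/def2-SVP in the gas phase, and a barrier is counted from the separated molecules.

The shifts come ahead of the barriers themselves. What does the related level with the other basis set do? In the calculation, going from B3LYP-D3(BJ)/def2-SVP to B3LYP/6-31G(d)//B3LYP-D3(BJ)/def2-SVP, in electronic energy in the gas phase, raises the barrier, counted from the separated molecules, by 6.7 kcal/mol (this shift includes the effect of dropping the dispersion correction).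

What of the next level, which keeps that same basis set? Here going from B3LYP-D3(BJ)/def2-SVP to M06-2X/6-31G(d)//B3LYP-D3(BJ)/def2-SVP, in electronic energy in the gas phase, raises the barrier, counted from the separated molecules, by 2.8 kcal/mol.

And the same name with the triple-zeta basis set? For this one, going from B3LYP-D3(BJ)/def2-SVP to M06-2X/def2-TZVP//B3LYP-D3(BJ)/def2-SVP, in electronic energy in the gas phase, raises the barrier, counted from the separated molecules, by 5.5 kcal/mol.

One level remains, and it shares its basis set with the geometry's own level. As computed, going from B3LYP-D3(BJ)/def2-SVP to ωB97X-D/def2-SVP//B3LYP-D3(BJ)/def2-SVP, in electronic energy in the gas phase, raises the barrier, counted from the separated molecules, by 4.1 kcal/mol.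

Which barriers stand behind these shifts? Taken in the same order of levels, with the saddle point and the minima on both sides kept as optimised at B3LYP-D3(BJ)/def2-SVP, the barrier in electronic energy above the separated molecules in the gas phase comes to 13.7 kcal/mol at B3LYP-D3(BJ)/def2-SVP, 20.4 kcal/mol at B3LYP/6-31G(d), 16.5 kcal/mol at M06-2X/6-31G(d), 19.2 kcal/mol at M06-2X/def2-TZVP and 17.8 kcal/mol at ωB97X-D/def2-SVP.

What energy separates the two sides of the step at the geometry's own level? The optimised minima yield a -66.0 kcal/mol reaction energy in electronic energy between the separate, relaxed molecules of the two sides at B3LYP-D3(BJ)/def2-SVP in the gas phase. The single points give a -60.5 kcal/mol reaction energy in electronic energy between the separate, relaxed molecules of the two sides at B3LYP/6-31G(d)//B3LYP-D3(BJ)/def2-SVP in the gas phase, then a -69.5 kcal/mol reaction energy in electronic energy between the separate, relaxed molecules of the two sides at M06-2X/6-31G(d)//B3LYP-D3(BJ)/def2-SVP in the gas phase. After these stand a -63.7 kcal/mol reaction energy in electronic energy between the separate, relaxed molecules of the two sides at M06-2X/def2-TZVP//B3LYP-D3(BJ)/def2-SVP in the gas phase and a -72.8 kcal/mol reaction energy in electronic energy between the separate, relaxed molecules of the two sides at ωB97X-D/def2-SVP//B3LYP-D3(BJ)/def2-SVP in the gas phase.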